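`Fc1ccccc1-c1cccc[n:5]1.C[C:8](=[O:3])[O:6][OH:4]`

Next to the ring nitrogen N5 of the pyridine `Fc1ccccc1-c1ccccn1` stands a ring carbon that carries a phenyl ring, and this phenyl ring bears a fluorine ortho to the bond joining the two rings. The second molecule, `C[C:8](=[O:3])[O:6][OH:4]`, is peracetic acid: its carbon C8 bears a methyl group and the doubly bonded oxygen O3, and a single bond joins C8 to O6, which is joined in turn to O4, the oxygen that bears hydrogen H4. The step as drawn, with labels on the reacting atoms, is `Fc1ccccc1-c1cccc[n:5]1.C[C:8](=[O:3])[O:6][OH:4]>>Fc1ccccc1-c1cccc[n+:5]1[O-:4].C[C:8]([OH:3])=[O:6]`. The step drawn here, read from left to right, is an oxidation of a pyridine at nitrogen to its N-oxide by a peracid. The product side consists of `[O-:4][n+:5]1ccccc1-c1ccccc1F`, the N-oxide of the starting pyridine, and `C[C:8](=[O:6])[OH:3]`, acetic acid. Two bonds are new: N5-O4 forms, placing O4 on the ring nitrogen beside the aryl-bearing carbon, and H4-O3 forms, making O3 the hydroxyl oxygen of the acid. Two bonds are gone: O4-O6 breaks, which opens the peroxide link, and O4-H4 breaks, which leaves O4 free of hydrogen. C8-O3, a double bond in the peracid, drops to a single bond in acetic acid, and O6-C8, a single bond in the peracid, rises to a double bond, with O6 as the carbonyl oxygen of the acid. In the N-oxide, N5 carries a formal positive charge and O4 a formal negative charge, whereas neither atom carries a formal charge in the reactants. Each of the four molecules is neutral overall. Throughout this class two molecules become two others; energies, geometries and harmonic frequencies alike come from B3LYP-D3(BJ)/def2-SVP, gas phase; both reaction energies are differences between the separate, relaxed molecules of the two sides, product side less reactant side; each species counts as an ideal gas at 1 atm, 298.15 K. In electronic energy the reaction energy is -23.5 kcal/mol, in free energy -22.1 kcal/mol: this step's correction comes to +1.4 kcal/mol. By itself the entropy term is +0.9 kcal/mol: no molecule is gained or lost, so little free motion is traded for vibration or back; beside the entropy term stands +0.5 kcal/mol of zero-point energy and thermal enthalpy. Over all 2,071 computed steps in which two molecules become two others, whatever their class, none larger than 23 non-hydrogen atoms, the correction has a median of +1.9 kcal/mol, and four in five lie between +0.1 kcal/mol and +3.7 kcal/mol; where no class is known, add 1.9 kcal/mol to the electronic reaction energy and keep a margin of 1.8 kcal/mol. A step run backwards has the opposite correction, though, so that estimate holds only for steps like those counted. Set apart as this class, 58 counted steps show a median correction of +1.0 kcal/mol, with +0.8 kcal/mol to +1.7 kcal/mol for four in five; this step lies inside that range. The class's rule gives a further step's reaction energy in free energy as its electronic reaction energy plus 1.0 kcal/mol, give or take 0.7 kcal/mol, as far as that range reaches from the median; what the margin covers is the correction's spread, not the error of a reaction energy. Here the rule by the count of molecules yields -21.6 kcal/mol and the calculation -22.1 kcal/mol: a gap of 0.5 kcal/mol, inside that rule's margin of 1.8 kcal/mol. The class's rule on this step: -23.5 kcal/mol plus 1.0 kcal/mol gives -22.5 kcal/mol, 0.4 kcal/mol from the computed -22.1 kcal/mol, inside the class's margin of 0.7 kcal/mol; on this step the class's rule is the closer of the two.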